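What do the drawn structures actually commit us to? The step to examine is `Clc1ccc(/[CH:8]=[S+:2]/[O-:6])cc1.Cl[C:7]#[CH:4]>>Clc1ccc([C@H:8]2[S:2][O:6][CH:4]=[C:7]2Cl)cc1`. On the left, C8 carries one hydrogen and a chlorophenyl ring and stands doubly bonded to S2. S2 carries the formal positive charge, and O6, bonded to S2, carries the formal negative one. In the second molecule, C7 carries the chlorine, C4 carries the hydrogen, and a triple bond joins the two.

As drawn, from left to right, this step is a 1,3-dipolar cycloaddition of a sulfine (a thiocarbonyl oxide) to an alkyne.

What has to happen to the bonds? C8-C7 forms and O6-C4 forms. C8-S2 drops to a single bond and C7-C4 drops to a double bond. The product holds a ring of five atoms: C8, S2, O6, C4 and C7, with the chlorine on C7 and the chlorophenyl ring on C8. At the saddle point the reacting atoms form a ring of five atoms.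

The drawings stop there, and two questions stay open. How high is the saddle point? And how much of that number belongs to the level that delivers it? The saddle point and the minima on both sides were optimised at B3LYP-D3(BJ)/def2-SVP, and each further level named here is a single point on those geometries. The level is B3LYP-D3(BJ)/def2-SVP in the gas phase and the energies are given in electronic energy, unless something else is named; a barrier is counted from the separated molecules.

What does the geometry's own level say? The calculation gives a barrier in electronic energy above the separated molecules at B3LYP-D3(BJ)/def2-SVP in the gas phase that comes to 9.9 kcal/mol. For the two sides of the step it has a reaction energy in electronic energy between the separate, relaxed molecules of the two sides at B3LYP-D3(BJ)/def2-SVP in the gas phase that comes to -66.4 kcal/mol.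

That is one level. What does a second one say for the same structures? The first single point brings a barrier in electronic energy above the separated molecules at B3LYP/6-31G(d)//B3LYP-D3(BJ)/def2-SVP in the gas phase that comes to 17.7 kcal/mol. Beside it stands a reaction energy in electronic energy between the separate, relaxed molecules of the two sides at B3LYP/6-31G(d)//B3LYP-D3(BJ)/def2-SVP in the gas phase that comes to -59.1 kcal/mol. How far is that barrier from the geometry's own number? Set against B3LYP-D3(BJ)/def2-SVP, B3LYP/6-31G(d)//B3LYP-D3(BJ)/def2-SVP raises the barrier, counted from the separated molecules, by 7.9 kcal/mol, both in electronic energy in the gas phase.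

The next level keeps the basis set of the geometry's own level and changes the functional. What is the answer now? This single point yields a barrier in electronic energy above the separated molecules at ωB97X-D/def2-SVP//B3LYP-D3(BJ)/def2-SVP in the gas phase that comes to 15.0 kcal/mol. For the two sides it has a reaction energy in electronic energy between the separate, relaxed molecules of the two sides at ωB97X-D/def2-SVP//B3LYP-D3(BJ)/def2-SVP in the gas phase that comes to -71.6 kcal/mol. Set against B3LYP-D3(BJ)/def2-SVP, ωB97X-D/def2-SVP//B3LYP-D3(BJ)/def2-SVP raises the barrier, counted from the separated molecules, by 5.1 kcal/mol, both in electronic energy in the gas phase.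

Now the functional stays and the basis set changes. What has to be asked is the same again. The calculation arrives at a barrier in electronic energy above the separated molecules at ωB97X-D/def2-TZVP//B3LYP-D3(BJ)/def2-SVP in the gas phase that comes to 22.8 kcal/mol. The two sides stand at a reaction energy in electronic energy between the separate, relaxed molecules of the two sides at ωB97X-D/def2-TZVP//B3LYP-D3(BJ)/def2-SVP in the gas phase that comes to -53.9 kcal/mol. Set against B3LYP-D3(BJ)/def2-SVP, ωB97X-D/def2-TZVP//B3LYP-D3(BJ)/def2-SVP raises the barrier, counted from the separated molecules, by 12.9 kcal/mol, both in electronic energy in the gas phase.

One name remains, on that same basis set with a different functional. What does it report for this saddle point? Its single point delivers a barrier in electronic energy above the separated molecules at ωB97M-V/def2-TZVP//B3LYP-D3(BJ)/def2-SVP in the gas phase that comes to 19.7 kcal/mol. For the two sides there is a reaction energy in electronic energy between the separate, relaxed molecules of the two sides at ωB97M-V/def2-TZVP//B3LYP-D3(BJ)/def2-SVP in the gas phase that comes to -56.8 kcal/mol. Set against B3LYP-D3(BJ)/def2-SVP, ωB97M-V/def2-TZVP//B3LYP-D3(BJ)/def2-SVP raises the barrier, counted from the separated molecules, by 9.8 kcal/mol, both in electronic energy in the gas phase.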